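The reactant `c1ccc(/[CH:5]=[CH:2]\[CH2:4][O:3][CH:8]=[CH2:1])nc1` is an allyl vinyl ether. C5 carries a pyridyl ring and is joined to C2 by a cis double bond. C4 is a methylene group bound to O3. On the other side of O3 stands the vinyl group, C8 and the terminal C1.

What must change to reach `c1ccc([C@H:5]([CH2:1][CH:8]=[O:3])[CH:2]=[CH2:4])nc1`? C1-C5 forms and O3-C4 breaks. C8-O3 rises to a double bond, and so does C4-C2. C1-C8 drops to a single bond, and C2-C5 does the same. The reacting atoms form a ring of six at the transition state, in the boat shape.

How high would one place the saddle point from the structures alone? The forecaster reasoned that a boat should lie above the chair alternative. It reasoned that the pyridyl ring would give up its conjugation with the alkene as C5 turns tetrahedral, and that this should add to the climb. The forecaster thought that the ring could steady some radical or charge character at C5, which would give part of that back. For the reaction energy, the forecaster expected a release from the strong carbon-oxygen double bond, which it thought would be trimmed by the lost conjugation and by the change to a monosubstituted alkene.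

A convention comes before any energy: what follows is electronic energy at ωB97M-V/def2-TZVP on geometries from B3LYP-D3(BJ)/def2-SVP in the gas phase wherever nothing else is named, with each barrier counted from the reactant at its lowest located minimum. The saddle point then stands at a barrier of 41.9 kcal/mol in electronic energy above the reactant at its lowest located minimum at ωB97M-V/def2-TZVP//B3LYP-D3(BJ)/def2-SVP in the gas phase. On this height, the blind forecast of 35.0 kcal/mol for the barrier in electronic energy above the reactant at its lowest located minimum at ωB97M-V/def2-TZVP//B3LYP-D3(BJ)/def2-SVP in the gas phase came out 6.9 kcal/mol too low. The blind forecast of -15.0 kcal/mol for the reaction energy in electronic energy between the separate, relaxed molecules of the two sides at ωB97M-V/def2-TZVP//B3LYP-D3(BJ)/def2-SVP in the gas phase came out 1.8 kcal/mol too low, which counts as a hit.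

What do the other kinds of energy do to this number? With the vibrations at their lowest level counted in, going from electronic energy to electronic energy with zero-point energy at B3LYP-D3(BJ)/def2-SVP in the gas phase lowers the barrier, counted from the reactant at its lowest located minimum, by 1.8 kcal/mol. The enthalpy of activation is the difference in heat content between saddle point and reactant, thermal energy included. For it, going from electronic energy to enthalpy at B3LYP-D3(BJ)/def2-SVP in the gas phase lowers the barrier, counted from the reactant at its lowest located minimum, by 2.0 kcal/mol. The harmonic free energy comes next: going from electronic energy to free energy (harmonic, 1 atm) at B3LYP-D3(BJ)/def2-SVP in the gas phase moves the barrier, counted from the reactant at its lowest located minimum, by 0.9 kcal/mol, which counts as about the same. With the low modes treated after Grimme, going from electronic energy to free energy (low modes after Grimme, 1 atm) at B3LYP-D3(BJ)/def2-SVP in the gas phase lowers the barrier, counted from the reactant at its lowest located minimum, by 1.2 kcal/mol. At the other standard state the calculation yields a barrier of 41.0 kcal/mol in free energy (harmonic, 1 M) above the reactant at its lowest located minimum at ωB97M-V/def2-TZVP//B3LYP-D3(BJ)/def2-SVP in the gas phase.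

From where else can the count start? Taken from the end of the path itself, the same saddle point has a barrier of 41.3 kcal/mol in electronic energy above the minimum at the reactant end of the path at ωB97M-V/def2-TZVP//B3LYP-D3(BJ)/def2-SVP in the gas phase.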